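Start with the drawing on the board: `O=C1C=C(N(C[CH:4]=[CH2:8])[C@H]2c3c(CC2)cccc3)c2c1cccc2.c1cc(ccc1[C:1]#[N+:5][O-:2])F>>c1c(ccc([C:1]2[CH2:8][C@H:4]([O:2][N:5]=2)CN([C@H]2c3c(cccc3)CC2)C2=CC(=O)c3c2cccc3)c1)F`. On the left you have the substrate, with an allyl arm on nitrogen whose terminal double bond joins C4 and C8. A methylene group stands between that nitrogen and C4. Beside it is the fluorophenyl nitrile oxide, in which C1, N5 and O2 form a chain, with a formal positive charge on N5 and a formal negative charge on O2. What changes on the right? C8-C1 forms and C4-O2 forms. The product carries a new five-membered ring on its arm, and the fluorophenyl group is bonded to that ring. The carbonyl ring system and the second substituent on nitrogen are drawn the same on both sides.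

As drawn, the step is a cycloaddition of a nitrile oxide to a terminal alkene.

What would you forecast from this alone? The forecaster was shown the structures, the changing bonds, the method and what was asked, and no number. The forecaster reasoned that the methylene spacer would leave the alkene an ordinary olefin. The forecaster reasoned that the linear nitrile oxide would have to bend at C1 and N5, and it reasoned that this distortion would be the main cost. The forecaster pictured the large substrate holding the nitrile oxide through contacts with its aromatic units and its carbonyl group. It reasoned that giving up much of that binding should add to the barrier. The forecaster reasoned that C8-C1 should be the shorter distance at the transition state because C1 would have the larger orbital overlap with the alkene end. The forecaster reasoned that C4-O2 should be the longer one, since C4 would be the more substituted carbon and oxygen bonding should develop late.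

Now the calculation. The energies and coordinates were taken from OrbMol v2 (a neural network potential). The potential stands in for ωB97M-V with def2-TZVPD. Energies and geometries both carry a correction from a small network taught on related steps at the potential's target DFT level. The zero is the two partners' complex, in gas-phase electronic energy.

How high does the barrier lie? The calculation finds an 18.1 kcal/mol barrier. The blind forecast of 15.0 kcal/mol for the barrier was 3.1 kcal/mol too low. And the energy of the whole step? For the reaction as drawn, you get a -45.5 kcal/mol reaction energy from the first minimum to the last. One conformer and arrangement of the partners was followed, and a lower one is not ruled out.

Now the geometry and the bonding. GFN2-xTB gave charges and Wiberg bond orders. What do the bonds that the reactants bring along look like at the saddle point? You find a C8-C4 bond order of 1.70 in the transition structure, a C1-N5 bond order of 2.06 and an N5-O2 bond order of 1.39. What about charge? The substrate has given up electron density at the saddle point, and the fluorophenyl nitrile oxide has taken up electron density at the saddle point.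

Turn now to the new bonds. The optimised structure shows a C8-C1 bond order of 0.26 at the saddle and a C8-C1 distance of 2.17 Å at the saddle. The guess of 2.23 Å for C8-C1 proved 0.06 Å too long. For comparison, take a C8-C1 distance of 1.50 Å at the path's product end. And the oxygen side of the ring? Here the reference is a C4-O2 distance of 1.45 Å at the path's product end. Beside it stand a C4-O2 bond order of 0.18 at the saddle point and a C4-O2 distance of 2.30 Å at the saddle. The guess of 2.43 Å for C4-O2 was 0.13 Å too long.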